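Start with the drawing. The diene `[CH2:5]=[CH:4]/[CH:9]=[CH:6]/SC` has a methylthio group on its end carbon C6, and its other end, C5, is a methylene end. The aldehyde in the first member is `[O:7]=[CH:8]C1OCCO1`: its carbonyl carbon C8 is bonded directly to the ring carbon of a five-membered ring, and that ring carbon carries two ring oxygens. The aldehyde in the second member is `CC(=O)OC[CH:8]=[O:7]`: here C8 is bonded to a methylene carbon, that carbon carries one ester oxygen, and the ester carbonyl comes one atom further on. The step as drawn for the first member is `CS/[CH:6]=[CH:9]/[CH:4]=[CH2:5].C1COC([CH:8]=[O:7])O1>>CS[C@@H:6]1[CH:9]=[CH:4][CH2:5][O:7][C@@H:8]1C1OCCO1`. Two bonds form, C6-C8 and C5-O7, and the product is a six-membered ring with one oxygen in it. C9-C4 rises to a double bond. C6-C9, C4-C5 and C8-O7 each drop to a single bond.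

So the one change, 1,3-dioxolan-2-yl against acetoxymethyl, stands directly on C8, an atom that gains a bond. Diene and bonds stay the same in both members.

The forecaster reasoned that two oxygens on the carbon next to C8 would pull harder than one. It expected the ester carbonyl to be too remote from C8 to pull as strongly. It thought the 1,3-dioxolan-2-yl aldehyde should have the more electrophilic C8, and that C6-C8 would form more easily. The forecaster argued that the branched carbon of that group would erode part of the advantage. The forecaster concluded that the 1,3-dioxolan-2-yl member would keep a net advantage in its barrier, and it guessed a figure for the gap.

Energies are given in electronic energy at ωB97M-V/def2-TZVP//B3LYP-D3(BJ)/def2-SVP in the gas phase and a barrier is counted from the separated molecules, unless something else is named. On the ordering of the two barriers, the blind forecast that the 1,3-dioxolan-2-yl member would have the lower barrier holds: the barrier in electronic energy above the separated molecules at ωB97M-V/def2-TZVP//B3LYP-D3(BJ)/def2-SVP in the gas phase for the acetoxymethyl member, 24.1 kcal/mol, is higher than that for the 1,3-dioxolan-2-yl member, 20.5 kcal/mol. Read as one change on C8, the barrier in electronic energy above the separated molecules at ωB97M-V/def2-TZVP//B3LYP-D3(BJ)/def2-SVP in the gas phase of the 1,3-dioxolan-2-yl member lies 3.6 kcal/mol below that of the acetoxymethyl member. The blind forecast of 1.5 kcal/mol for the gap by which the 1,3-dioxolan-2-yl member would lie below the other, both barriers taken in electronic energy above the separated molecules at ωB97M-V/def2-TZVP//B3LYP-D3(BJ)/def2-SVP in the gas phase, came out 2.1 kcal/mol too small.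

Now the transition states. In both members the reacting atoms form a ring of six atoms, and both are endo. The bond orders are of Wiberg's kind, in the IAO basis and the charges are IAO charges, at B3LYP-D3(BJ)/def2-SVP. Start at C8, the atom that carries the varied group: the charge on C8 at the transition state of the acetoxymethyl member, 0.15 e, is more positive than that at the transition state of the 1,3-dioxolan-2-yl member, 0.12 e. For the forming bonds and the other reacting atoms, the two members are about the same in the mean share of their change in bond order that the two forming bonds have made, the charge on C6, the charge on C5, the charge on O7 and the synchronicity, all at the transition state. On position along the path, the transition state is central in both members. Where the step ends, the reaction energy in electronic energy between the separate, relaxed molecules of the two sides at ωB97M-V/def2-TZVP//B3LYP-D3(BJ)/def2-SVP in the gas phase for the acetoxymethyl member, -28.6 kcal/mol, and that for the 1,3-dioxolan-2-yl member, -29.5 kcal/mol, are about the same. Finally, back to the barriers: the barrier in electronic energy above the separated molecules at B3LYP-D3(BJ)/def2-SVP in the gas phase for the 1,3-dioxolan-2-yl member, 13.1 kcal/mol, is lower than that for the acetoxymethyl member, 16.9 kcal/mol.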